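I start with the bonds in `CO[C:8](=[S:3])[O:7][c:9]1ccc(C(C)=O)cc1>>CO[C:8]([S:3][c:9]1ccc(C(C)=O)cc1)=[O:7]`: C9-S3 forms and C9-O7 breaks. The rest I read off the drawing. O7-C8 rises to a double bond. C8-S3 drops to a single bond. C8 keeps its methoxy group on both sides. C9 is a ring carbon, and the ring carries an acetyl group opposite it. So the aryl group changes its anchor from oxygen to sulfur, and the central carbon trades its double bond to sulfur for one to oxygen.

The step drawn here, read from left to right, is a 1,3 shift of an aryl group from oxygen to sulfur in O-aryl thiono compounds.

Now my questions. How high is the saddle point between these two structures? Counted from where? Does the number move when I change the level of theory? Does it move inside a continuum? Where does the step end?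

I need one convention now: energies are given in electronic energy at ωB97M-V/def2-TZVP//B3LYP-D3(BJ)/def2-SVP in the gas phase and a barrier is counted from the reactant at its lowest located minimum, unless something else is named. The calculation finds a 43.2 kcal/mol barrier in electronic energy above the reactant at its lowest located minimum at ωB97M-V/def2-TZVP//B3LYP-D3(BJ)/def2-SVP in the gas phase.

That number has a zero, so I look at the zero next. One molecule goes in, so there are no separated partners to count from. The path does have a minimum at its reactant end, and that minimum is a starting point of its own. For the same saddle point, I now write a 39.1 kcal/mol barrier in electronic energy above the minimum at the reactant end of the path at ωB97M-V/def2-TZVP//B3LYP-D3(BJ)/def2-SVP in the gas phase.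

Next I hold the structures still and change the method alone. Level after level on the same structures (the saddle point and the minima on both sides, from B3LYP-D3(BJ)/def2-SVP), the barrier in electronic energy above the reactant at its lowest located minimum in the gas phase reads 41.8 kcal/mol at B3LYP-D3(BJ)/def2-SVP, 40.8 kcal/mol at B3LYP/6-31G(d), 40.7 kcal/mol at B3LYP-D3(BJ)/6-31G(d), 45.8 kcal/mol at ωB97X-D/def2-SVP and 43.2 kcal/mol at ωB97M-V/def2-TZVP.

Now I take the levels one at a time against the level of the geometry. I begin here: with B3LYP-D3(BJ)/def2-SVP as the reference, B3LYP/6-31G(d)//B3LYP-D3(BJ)/def2-SVP moves the barrier, counted from the reactant at its lowest located minimum, by no more than 1.0 kcal/mol, in electronic energy in the gas phase: the two values count as about the same. I add the second comparison: with B3LYP-D3(BJ)/def2-SVP as the reference, B3LYP-D3(BJ)/6-31G(d)//B3LYP-D3(BJ)/def2-SVP gives a barrier, counted from the reactant at its lowest located minimum, that is 1.1 kcal/mol lower, in electronic energy in the gas phase. I finish the set with the third: with B3LYP-D3(BJ)/def2-SVP as the reference, ωB97X-D/def2-SVP//B3LYP-D3(BJ)/def2-SVP gives a barrier, counted from the reactant at its lowest located minimum, that is 4.0 kcal/mol higher, in electronic energy in the gas phase.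

Last comes the medium. I have two solvents and two continuum models for each. I take the first solvent: the barrier, counted from the reactant at its lowest located minimum, moves by 0.3 kcal/mol on the way from the gas phase into a conductor-like polarizable continuum model of acetonitrile, at B3LYP-D3(BJ)/def2-SVP, in electronic energy: the two values count as about the same. Its second model comes next: the barrier, counted from the reactant at its lowest located minimum, moves by 0.2 kcal/mol on the way from the gas phase into the SMD (solvation model based on density) continuum model of acetonitrile, at B3LYP-D3(BJ)/def2-SVP, in electronic energy: the two values count as about the same. I turn to the other solvent: the barrier, counted from the reactant at its lowest located minimum, moves by 0.1 kcal/mol on the way from the gas phase into a conductor-like polarizable continuum model of toluene, at B3LYP-D3(BJ)/def2-SVP, in electronic energy: the two values count as about the same. I check its second model too: the barrier, counted from the reactant at its lowest located minimum, moves by 0.0 kcal/mol on the way from the gas phase into the SMD (solvation model based on density) continuum model of toluene, at B3LYP-D3(BJ)/def2-SVP, in electronic energy: the two values count as about the same.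

Where does the step lead? The step has a reaction energy of -16.5 kcal/mol in electronic energy between the minima at the two ends of the path at B3LYP-D3(BJ)/def2-SVP in the gas phase. The step shows a reaction energy of -18.4 kcal/mol in electronic energy between the minima at the two ends of the path at ωB97M-V/def2-TZVP//B3LYP-D3(BJ)/def2-SVP in the gas phase.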